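How far can the median barrier of a class stand in for the barrier of one reaction that belongs to it? The case is a hydrogen shift within one molecule, `C[N:7]1[C@H]2[C@H]3C[C@@H]1[C@H:2]32>>C[NH+:7]1[C@H]2[C@H]3C[C@@H]1[C-:2]32`. The reactant `C[N:7]1[C@H]2[C@H]3C[C@@H]1[C@H:2]32` is a compact cage of fused rings, drawn without formal charges, in which the nitrogen N7 carries a methyl group and bridges two ring carbons. C2 is a ring-fusion carbon of the three-membered ring, and it holds the hydrogen H2. In the product `C[NH+:7]1[C@@H]2C[C@H]3[C-:2]2[C@H]31` that hydrogen stands on nitrogen. Two bonds change: N7-H2 forms and C2-H2 breaks. The carbon skeleton is drawn with the same connections on both sides, while N7 acquires a positive formal charge and C2 a negative one. N7 and C2 are not bonded to one another; one carbon lies between them, so the reacting atoms close a ring of four atoms at the transition state.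

What makes this reaction one of a class, and over which reactions are the numbers of that class counted? The class is defined by the bonds that form and break (N7-H2 forms, and C2-H2 breaks), by one reactant molecule and by the data set of Grambow, Pattanaik and Green, computed anew at B3LYP-D3(BJ)/def2-SVP; nothing else is shared by rule. The numbers of the class are counted over 52 of the reactions of this class from the data set of Grambow, Pattanaik and Green that we have computed anew, drawn by lot, each with a path of our own that joins its two ends.

An energy needs its convention: unless something else is named, an energy here is an electronic energy at ωB97M-V/def2-TZVP on geometries from B3LYP-D3(BJ)/def2-SVP in the gas phase, and a barrier is counted from the minimum at the reactant end of the path. How close does such a card come to its own members? The test over them yields a mean absolute error of 7.1 kcal/mol for the card's own estimate of the barrier in electronic energy (the median of the other members), each member left out in turn. As a count of the near hits, for 25% of the members the left-out estimate lies within two kcal/mol of the calculated barrier. The anchor itself is a median barrier of the class of 75.6 kcal/mol in electronic energy above the minimum at the reactant end of the path.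

What does the card say for the cage compound, and how does that stand against the calculation? For this hydrogen shift, the class card's estimate of 75.5 kcal/mol for the barrier in electronic energy above the minimum at the reactant end of the path at ωB97M-V/def2-TZVP//B3LYP-D3(BJ)/def2-SVP in the gas phase, made without this reaction, came out 17.4 kcal/mol too low. The saddle point located for the reaction itself gives a barrier of 92.9 kcal/mol in electronic energy above the minimum at the reactant end of the path at ωB97M-V/def2-TZVP//B3LYP-D3(BJ)/def2-SVP in the gas phase. From the neutral cage to the charge-separated product the calculation finds a reaction energy of 55.6 kcal/mol in electronic energy between the minima at the two ends of the path at ωB97M-V/def2-TZVP//B3LYP-D3(BJ)/def2-SVP in the gas phase. As for the place of the saddle point on the path, this is a central transition state.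

The same question can be put to the geometry. Where does H2 sit between its two partners when the energy is at its maximum? For the forming bond, the spread of the class runs from a 10th-percentile N7-H2 length of 1.14 Å at the transition states of the class to a 90th-percentile N7-H2 length of 1.27 Å. For the breaking bond it runs from a 10th-percentile C2-H2 length of 1.35 Å to a 90th-percentile C2-H2 length of 1.60 Å. Applied to the bond to nitrogen, the class card's estimate of 1.18 Å for N7-H2 at the transition state, made without this reaction, came out 0.16 Å too short. Applied to the bond to carbon, the class card's estimate of 1.39 Å for C2-H2 at the transition state, made without this reaction, came out 0.13 Å too short. The optimised transition structure of this reaction has lengths of 1.34 Å for N7-H2 and 1.52 Å for C2-H2 at the transition state.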